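Study notes, starting from the step as drawn: `[CH:8]#[N+:3][CH2-:5].CCC[C:9]#[C:4]C>>CCC[C:9]1=[C:4](C)[CH:8]=[N:3][CH2:5]1`. C4 carries a methyl group and C9 a propyl group. On the other molecule, C8 bears one hydrogen and C5 is a methylene end with a formal negative charge. N3 stands between those two carbons and has a formal positive charge. As drawn, from left to right, this step is a 1,3-dipolar cycloaddition of a nitrile ylide to an alkyne. Partner A is `[CH:8]#[N+:3][CH2-:5]`, which bears N3, C5 and C8, and partner B is `C[C:4]#[C:9]CCC`, which bears C4 and C9.

Two bonds form, C8-C4 and C5-C9. Each one joins an end of partner A to an end of partner B. The product as drawn has a five-membered ring. C4-C9 and N3-C8 are each drawn as a triple bond on the left and as a double bond on the right. Questions to carry along: what do the new bonds look like at the transition state, and how high is the climb?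

The forecaster reasoned that partner A would act as the donor, feeding the empty orbital of partner B. The forecaster thought the alkyl groups on C4 and C9 would weaken that interaction and push the barrier up. It reasoned that partner A would be reactive enough to keep the barrier in check. The forecaster expected any imbalance between the new bonds to come from partner A. The forecaster judged the two ends of partner B to be almost equivalent. It thought C5 would carry the donor character of partner A, probably mistakenly, since the more nucleophilic end of a simple nitrile ylide is usually taken to be the nitrile carbon, here C8. It reasoned that C8 would have to bend before it could reach bonding distance. The forecaster concluded that C5-C9 should be further along at the transition state, and that C8-C4 should trail it at a longer distance.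

Now the saddle point itself. The optimised structure has 2.46 Å for C8-C4 and 2.43 Å for C5-C9 at the transition state. The forecast of 2.55 Å for C8-C4 is 0.09 Å longer than the calculated value and counts as a hit. The forecast of 2.25 Å for C5-C9 is 0.18 Å shorter than the calculated value.

Next comes the bonding, with one convention first. The charges are IAO charges and the bond orders are of Wiberg's kind, in the IAO basis, at B3LYP-D3(BJ)/def2-SVP. In the same structure the calculation has C8-C4 with a bond order of 0.21 at the transition state and C5-C9 with a bond order of 0.22. Alongside them stand C4-C9 with a bond order of 2.56 and N3-C5 with a bond order of 1.47. How far along is that? C8-C4 has covered 19% of the way to its product bond order, and C5-C9 has covered 21% of the way to its product bond order. Along the path C5-C9 and C8-C4 change together, and the calculation gives a synchronicity of 0.95 at the transition state. On the balance between the two new bonds, the blind forecast that C5-C9 would be further along than C8-C4 at the transition state does not hold: at the transition state, C5-C9 and C8-C4 are about equally far along. This is an early transition state, and the path runs in one stage.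

That leaves the energy. Unless something else is named, an energy here is an enthalpy at B3LYP-D3(BJ)/def2-TZVP on geometries from B3LYP-D3(BJ)/def2-SVP in the gas phase, and a barrier is counted from the separated molecules. For the climb, the calculation gives a barrier in enthalpy above the separated molecules at B3LYP-D3(BJ)/def2-TZVP//B3LYP-D3(BJ)/def2-SVP in the gas phase that comes to 12.0 kcal/mol. The blind forecast of 11.0 kcal/mol for the barrier in enthalpy above the separated molecules at B3LYP-D3(BJ)/def2-TZVP//B3LYP-D3(BJ)/def2-SVP in the gas phase lies 1.0 kcal/mol under the calculated value and counts as a hit. The step ends with a -80.3 kcal/mol reaction energy in enthalpy between the separate, relaxed molecules of the two sides at B3LYP-D3(BJ)/def2-TZVP//B3LYP-D3(BJ)/def2-SVP in the gas phase. B3LYP-D3(BJ)/def2-TZVP puts this step's reaction energy too high: on the same geometries ωB97M-V/def2-TZVP gives -88.8 kcal/mol in enthalpy.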